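`C[C:6](=[O:5])[N:1](C1OCCO1)[SiH3:4]`

The bonds to be made and broken are Si4-O5 and Si4-N1, in the reaction `C[C:6](=[O:5])[N:1](C1OCCO1)[SiH3:4]>>C/[C:6]([O:5][SiH3:4])=[N:1]\C1OCCO1`. As drawn, from left to right, this step is a 1,3-shift of a silyl group from nitrogen to oxygen. The reactant is an amide with a silyl group on its nitrogen. N1 has three partners: the carbonyl carbon C6, the silicon Si4 and a carbon of a five-membered dioxolane ring, the one that stands between the two ring oxygens. C6 bears a methyl group and is double-bonded to O5, and Si4 bears three hydrogens. The product is a silyl imidate, with two partners at N1, namely C6 and the same ring carbon. C6 in it bears the methyl group, O5 and N1, and O5 stands between C6 and Si4. Si4-O5 is the new bond on the product side, and Si4-N1 is gone. N1-C6 rises to a double bond, and C6-O5 drops to a single bond. Each side is a neutral molecule, with no formal charge on any atom. One set of geometries, optimised at B3LYP-D3(BJ)/def2-SVP, serves both levels; the comparison is of electronic energies in the gas phase; reaction energies are differences between the reactant and the product, each at its lowest located minimum. This step's reaction energy is 3.9 kcal/mol at B3LYP/def2-SVP and 5.6 kcal/mol at B3LYP-D3(BJ)/def2-SVP; the shift is +1.7 kcal/mol. Within the class, over 201 counted steps, the shift has a median of +1.9 kcal/mol, eight of ten from +1.0 kcal/mol to +3.6 kcal/mol; this step is among those counted and lies inside that span. As to a further step of the class, add 1.9 kcal/mol to its reaction energy at B3LYP/def2-SVP to estimate the one at B3LYP-D3(BJ)/def2-SVP, allowing 1.7 kcal/mol, that span's farthest reach from its median; the margin tells how well the one level can stand in for the other in this class, not how accurate either is; a margin of more than half the median (1.7 kcal/mol on 1.9 kcal/mol) leaves the sign of the shift settled in eight cases of ten and its size open between +1.0 kcal/mol and +3.6 kcal/mol: what carries over is which way, not how far. Worked on this step, 3.9 kcal/mol plus 1.9 kcal/mol makes 5.8 kcal/mol, where B3LYP-D3(BJ)/def2-SVP gives 5.6 kcal/mol; the two values lie 0.2 kcal/mol apart, inside the margin; if the 1.9 kcal/mol is left out, the gap comes to 1.7 kcal/mol.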